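What does a group one methylene away from the imine carbon do to the barrier when methanol hands two hydrogens to that imine? The reaction, drawn for the isobutyl member, is `[CH3:4][OH:1].CC(C)CC/[CH:5]=[N:8]/C>>[CH2:4]=[O:1].CC(C)CC[CH2:5][NH:8]C`. Methanol, `[CH3:4][OH:1]`, gives up H4 from C4 and H1 from O1. The imine carbon C5 takes H4 and the imine nitrogen N8 takes H1, all in the same step. H4-C5 and H1-N8 form, H4-C4 and O1-H1 break, C4-O1 rises to a double bond and C5-N8 drops to a single bond. Formaldehyde, `C=O`, comes out beside a secondary amine, here `C[NH:8][CH2:5]CCC(C)C`. All five members share these labels and this reacting core: a methyl group on N8, and a hydrogen and a methylene on C5.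

What varies is the group on that methylene, and it touches none of the reacting atoms directly. The isobutyl imine `C/N=C/CCC(C)C` and the benzyl imine `C/N=C/CCc1ccccc1` continue the chain with a further methylene, which leads to a branched carbon in the one and to a benzene ring in the other. The tert-butyl imine `C/N=C/CC(C)(C)C` has at that place a carbon bearing three methyl groups. The dimethoxymethyl imine `C/N=C/CC(OC)OC` and the 1,3-dioxolan-2-yl imine `C/N=C/CC1OCCO1` have a carbon with one hydrogen and two oxygen atoms, and in the second of these the oxygens belong to a five-membered ring. As drawn, then, the series falls into three all-carbon groups and two groups with oxygen. Do the two oxygen-bearing groups stand apart in the barrier, and does the carbon with three methyl groups?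

What follows is electronic energy at ωB97M-V/def2-TZVP on geometries from B3LYP-D3(BJ)/def2-SVP in the gas phase wherever nothing else is named, with each barrier counted from the separated molecules. Across the five imines the barrier comes out, in rising order of the barrier in electronic energy above the separated molecules at ωB97M-V/def2-TZVP//B3LYP-D3(BJ)/def2-SVP in the gas phase: the benzyl member, 28.8 kcal/mol, and the dimethoxymethyl member, 29.2 kcal/mol, and the 1,3-dioxolan-2-yl member, 29.3 kcal/mol, and the isobutyl member, 29.5 kcal/mol, and the tert-butyl member, 29.8 kcal/mol, about the same. The spread amounts to a range of 1.0 kcal/mol between the lowest and the highest value of the barrier in electronic energy above the separated molecules at ωB97M-V/def2-TZVP//B3LYP-D3(BJ)/def2-SVP in the gas phase in the series.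

Which other quantity changes from one member to the next? The reaction energy is the first to ask about, group by group. Among the oxygen-bearing groups, the calculation arrives at a reaction energy of 0.6 kcal/mol in electronic energy between the separate, relaxed molecules of the two sides at ωB97M-V/def2-TZVP//B3LYP-D3(BJ)/def2-SVP in the gas phase for the dimethoxymethyl member. Beside it stands a reaction energy of 0.7 kcal/mol in electronic energy between the separate, relaxed molecules of the two sides at ωB97M-V/def2-TZVP//B3LYP-D3(BJ)/def2-SVP in the gas phase for the 1,3-dioxolan-2-yl member. The all-carbon groups begin with a reaction energy of 1.1 kcal/mol in electronic energy between the separate, relaxed molecules of the two sides at ωB97M-V/def2-TZVP//B3LYP-D3(BJ)/def2-SVP in the gas phase for the benzyl member. Next comes a reaction energy of 1.5 kcal/mol in electronic energy between the separate, relaxed molecules of the two sides at ωB97M-V/def2-TZVP//B3LYP-D3(BJ)/def2-SVP in the gas phase for the isobutyl member. The third of them has a reaction energy of 2.5 kcal/mol in electronic energy between the separate, relaxed molecules of the two sides at ωB97M-V/def2-TZVP//B3LYP-D3(BJ)/def2-SVP in the gas phase for the tert-butyl member.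

The saddle point itself is the next place to look. The bond orders are of Wiberg's kind, in the IAO basis, at B3LYP-D3(BJ)/def2-SVP. The transition state is central in all five members. One length to compare is that of the breaking O1-H1 bond. The all-carbon groups give O1-H1 measuring 1.42 Å at the transition state of the benzyl member, O1-H1 measuring 1.41 Å at the transition state of the tert-butyl member and O1-H1 measuring 1.40 Å at the transition state of the isobutyl member. The oxygen-bearing groups give O1-H1 measuring 1.39 Å at the transition state of the dimethoxymethyl member and O1-H1 measuring 1.38 Å at the transition state of the 1,3-dioxolan-2-yl member.

How do the two hydrogen transfers compare within one member? The benzyl member serves for a view of all four bonds, and its optimised structure has lengths of 1.55 Å for H4-C5 and 1.12 Å for H1-N8 and 1.28 Å for H4-C4 and 1.42 Å for O1-H1 at the transition state of the benzyl member. On the nitrogen side, H1-N8 has covered 67% of the way to its product bond order. On the carbon side, H4-C5 has covered 34% of the way to its product bond order. Does an oxygen-bearing group give the same kind of picture at the two bonds to be broken? O1-H1 has covered 66% of the way to its product bond order at the transition state of the 1,3-dioxolan-2-yl member. For the other hydrogen, H4-C4 has covered 37% of the way to its product bond order. Set side by side, O1-H1 is further along than H4-C4 at the transition state of the 1,3-dioxolan-2-yl member.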